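Student: In `COC[N+:2]([BH-:9](C)C)=[CH2:8]>>COC[N:2]([B:9](C)C)[CH3:8]`, how does H9 get from boron to carbon, and what does the move cost?

Tutor: Let's pin it down with one pointed question: at the saddle point, how far has H9 gone from B9 toward C8?

Begin with the drawing. On the left, N2 carries a formal plus charge, a methoxymethyl group, a double bond to the methylene carbon C8, and a single bond to B9. B9 carries a formal minus charge, two methyl groups and H9. On the right, the former H9 stands on C8, and B9 still stands on N2 with its two methyl groups. As drawn, from left to right, this step is a hydride shift from boron to carbon in the Lewis adduct of a borane and an imine. The step starts from the Lewis adduct of the borane and the imine, and the B-N bond stays; the saddle point and the path are computed here for that adduct alone, in the gas phase.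

Now the bonds. H9-C8 forms, and B9-H9 breaks. C8-N2 drops to a single bond. Both C8 and B9 stand on N2, so H9 moves between two neighbours of N2.

What are the lengths at each end of this move? The calculation has B9-H9 at 1.23 Å at the reactant end of the path and H9-C8 at 1.11 Å at the product end of the path. The optimised saddle point has 1.96 Å for H9-C8 and 1.27 Å for B9-H9 at the transition state.

How far has each bond come? The bond orders are of Wiberg's kind, in the IAO basis and the charges are IAO charges, at B3LYP-D3(BJ)/def2-SVP. H9-C8 stands at 10% of its change in bond order at the transition state, and B9-H9 stands at 18% of its change in bond order. The two forming and breaking bonds have made 14% of their change in bond order on average. The two bonds at N2 carry a bond order of 1.55 for C8-N2 and a bond order of 0.60 for B9-N2. Where does that place the saddle point on the path? The saddle point is early, and along the path the bonds change in one stage.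

What about the charges on the two atoms that exchange H9? For boron, set -0.02 e on B9 at the reactant end of the path beside 0.07 e on B9 at the transition state. For carbon, set -0.08 e on C8 at the reactant end of the path beside 0.02 e on C8 at the transition state.

How high is the climb? The level is ωB97M-V/def2-TZVP//B3LYP-D3(BJ)/def2-SVP in the gas phase, the energies are given in electronic energy and a barrier is counted from the minimum at the reactant end of the path, unless something else is named. The calculation gives a barrier of 27.1 kcal/mol above the minimum at the reactant end of the path, in electronic energy at ωB97M-V/def2-TZVP//B3LYP-D3(BJ)/def2-SVP in the gas phase.

And where does the step end? It closes with a -37.6 kcal/mol reaction energy between the minima at the two ends of the path, in electronic energy at ωB97M-V/def2-TZVP//B3LYP-D3(BJ)/def2-SVP in the gas phase.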